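A: One bond has to be made in `C/[N:2]=[C:7](\C1CC1)[N-:6][N+:5]#[C:1]C1OCCO1>>C[n:2]1[c:7](C2CC2)[n:6][n:5][c:1]1C1OCCO1`: C1-N2. No bond is cut outright, and the other changes lie in bonds that stay.

B: Which bonds are those?

A: On the left, C1-N5 is drawn as a triple bond, C7-N2 as a double bond and N6-C7 as a single bond. On the right, all three belong to a five-membered ring, and C1-N2 closes it. The reactant carries a formal plus on N5 and a formal minus on N6, while the product `Cn1c(C2CC2)nnc1C1OCCO1` carries no formal charge.

A: The step drawn here, read from left to right, is a ring closure of an N-imidoyl nitrile imine to a 4H-1,2,4-triazole.

B: Where do the structures come from? Were they optimised again for each level?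

A: The saddle point and the minima on both sides were optimised once, at B3LYP-D3(BJ)/def2-SVP. Every other level here is a single point on those geometries.

B: Then two questions are open. How high is the barrier at each level, and how far apart do the levels put it?

A: For the energies, the setting, unless another is named: electronic energy, B3LYP-D3(BJ)/def2-SVP, the gas phase, with a barrier measured from the reactant at its lowest located minimum. The closure of C1-N2 faces a barrier that comes to 7.9 kcal/mol above the reactant at its lowest located minimum, in electronic energy at B3LYP-D3(BJ)/def2-SVP in the gas phase.

B: And the single points?

A: The first one brings a barrier that comes to 7.8 kcal/mol above the reactant at its lowest located minimum, in electronic energy at PBE0-D3(BJ)/def2-SVP//B3LYP-D3(BJ)/def2-SVP in the gas phase. The second one brings a barrier that comes to 6.0 kcal/mol above the reactant at its lowest located minimum, in electronic energy at ωB97M-V/def2-TZVP//B3LYP-D3(BJ)/def2-SVP in the gas phase.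

B: Now the other end of the path, at the same three levels. What does closing the ring give?

A: On the geometry's own level, the closure comes with a -56.7 kcal/mol reaction energy between the reactant and the product, each at its lowest located minimum, in electronic energy at B3LYP-D3(BJ)/def2-SVP in the gas phase. The first single point brings a -62.9 kcal/mol reaction energy between the reactant and the product, each at its lowest located minimum, in electronic energy at PBE0-D3(BJ)/def2-SVP//B3LYP-D3(BJ)/def2-SVP in the gas phase. The second one brings a -64.9 kcal/mol reaction energy between the reactant and the product, each at its lowest located minimum, in electronic energy at ωB97M-V/def2-TZVP//B3LYP-D3(BJ)/def2-SVP in the gas phase.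

B: Back to the barrier, then. What is the shift for the first single point?

A: With B3LYP-D3(BJ)/def2-SVP as the reference, PBE0-D3(BJ)/def2-SVP//B3LYP-D3(BJ)/def2-SVP moves the barrier, counted from the reactant at its lowest located minimum, by no more than 0.1 kcal/mol, in electronic energy in the gas phase: the two values count as about the same.

B: And for the second?

A: With B3LYP-D3(BJ)/def2-SVP as the reference, ωB97M-V/def2-TZVP//B3LYP-D3(BJ)/def2-SVP gives a barrier, counted from the reactant at its lowest located minimum, that is 1.9 kcal/mol lower, in electronic energy in the gas phase.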